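`CO[c:3]1[cH:9][cH:6][cH:1]c(=O)[o:5]1.CO[C:4]#[CH:10]>>CO[C@@:3]12[CH:9]=[CH:6][C@@H:1](C(=O)[O:5]1)[CH:10]=[C:4]2OC`

`O=c1o[c:3](C(F)(F)F)[cH:9][cH:6][cH:1]1.CO[C:4]#[CH:10]>>CO[C:4]1=[CH:10][C@@H:1]2C(=O)O[C@@:3]1(C(F)(F)F)[CH:9]=[CH:6]2`

One class holds both reactions shown: taken from left to right as drawn, either one is a Diels-Alder reaction of a 2-pyrone with an alkyne.

The single change between the two structures is the group on C3: a methoxy group in the methoxy member, a trifluoromethyl group in the trifluoromethyl member. On the left-hand side of each reaction stand two molecules. One is the pyrone, whose ring runs from O5 through C3, C9, C6 and C1 to the carbonyl carbon; the other is the alkyne, with a methoxy group on C4 and a hydrogen on C10. The right-hand side holds one molecule, a bicyclic lactone. Three two-atom bridges join its bridgehead carbons C1 and C3: C6 with C9, C10 with C4, and the carbonyl carbon with O5. Two bonds are new on the right-hand side in both members: C1-C10 forms and C3-C4 forms. No bond is gone outright as drawn; elsewhere the change is one of bond multiplicity. C10-C4 drops to a double bond, C1-C6 and C9-C3 each drop to a single bond, and C6-C9 rises to a double bond. The changed group sits on C3 on both sides. On the left-hand side C3 is a ring carbon double-bonded to C9; on the right-hand side it is the bridgehead that carries the group, O5, C9 and C4. The group stands directly on an atom whose bonds change, at one end of C3-C4, and three bonds from C1, which carries the other new bond.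

A difference of 1.0 kcal/mol or less is too close to call; above that, the lower reaction energy is the more negative or less positive one; the same structures, optimised at B3LYP-D3(BJ)/def2-SVP, are used for both kinds of energy, and the harmonic frequencies come from that level; neither the level nor the medium changes: each number is a reaction energy at B3LYP-D3(BJ)/def2-SVP in the gas phase; either member's reaction energy is a difference between the separate, relaxed molecules of the two sides: right-hand side less left-hand side; in the free energies the temperature is 298.15 K and each molecule is an ideal gas at 1 atm; where two molecules become one, the free motion of two is traded for vibration in one, and the entropy so lost puts the reaction energy in free energy above the electronic one.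

Taken in electronic energy, the reaction energy is -39.9 kcal/mol in the methoxy member's case and -46.9 kcal/mol in the trifluoromethyl member's: a difference of 7.0 kcal/mol, and the trifluoromethyl member lies lower.

In free energy the reaction energy of the methoxy member is -21.5 kcal/mol and that of the trifluoromethyl member -28.1 kcal/mol: the trifluoromethyl member is lower in reaction energy by 6.6 kcal/mol.

On paper, the trifluoromethyl member's reaction forwards and the methoxy member's backwards add up to an exchange, whose energy is the trifluoromethyl member's reaction energy less the methoxy member's.

The shifts from electronic energy to free energy are +18.4 kcal/mol (the methoxy member) and +18.8 kcal/mol (the trifluoromethyl member); that takes the difference from -7.0 kcal/mol to -6.6 kcal/mol: a change of 0.4 kcal/mol.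

For this class the count runs over 533 pairs, which draw on 315 reactions: a pair's difference changes by a median of 0.6 kcal/mol, against 17.9 kcal/mol for a reaction energy alone, both as sizes; in eight pairs out of ten the change is 1.9 kcal/mol or less; a lower member can be named in electronic energy in 414 pairs: in free energy the same member is lower in 359, the other in 2, and the call is too close in 53; this pair was itself counted.

If a further pair from the class is to be judged, carry the difference in electronic energy over unchanged; eight times out of ten the difference in free energy lies within 1.9 kcal/mol of that; in 359 of the 414 ranked pairs the lower member stays the same; single reaction energies are shifted at least twice as much, 17.9 kcal/mol against 0.6 kcal/mol in the median; agreement between the two settings is counted; the accuracy of the harmonic treatment is a separate matter.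

The rule, applied to this pair, misses by 0.4 kcal/mol, within the 1.9 kcal/mol allowed; in electronic energy as in free energy, the lower reaction energy belongs to the trifluoromethyl member.

How often such an estimate holds was counted on some computed cases of the class; for further cases it may hold less often.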